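The forecaster could see the structures and was told which bonds change, at what level and in what medium; it saw no number of the calculation. The step as drawn is `C=C[N:9]=[N+:8]=[N-:7].C[C:6]#[C:5]c1ccco1>>C=C[n:9]1[n:8][n:7][c:5](-c2ccco2)[c:6]1C`. As drawn, from left to right, this step is a 1,3-dipolar cycloaddition of an azide to an alkyne. Partner A is `C=C[N:9]=[N+:8]=[N-:7]`, which bears N7, N8 and N9, and partner B is `C[C:6]#[C:5]c1ccco1`, which bears C5 and C6. Read off the drawing, N9 carries the vinyl group and N7 is the terminal nitrogen of the azide. C6 carries the methyl group and C5 the furan ring. Two bonds form, N9-C6 and N7-C5.

What could be said from that alone? The forecaster reasoned that the azide must bend before the new bonds can form. It reasoned that the alkyne must leave its linear shape as well. The forecaster thought that a second substituent on the alkyne would add to the cost. The furan ring on C5 should do little to activate the triple bond toward the azide terminus. The vinyl group on N9 should make that nitrogen a bit less nucleophilic. A methyl group next to the vinyl-bearing nitrogen should make this path somewhat harder than the alternative. The forecaster inferred a figure for the barrier from these costs.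

The same reader expected a particular shape at the saddle point. N7-C5 should be the shorter forming bond, because the terminal nitrogen would meet the carbon where the furan ring could stabilise developing charge. N9-C6 should be the longer one because of the methyl and vinyl groups side by side. Both bonds should stay longer than single bonds, and the alkyne should be moderately bent. The transition state should sit in a central position, neither close to the reactants nor close to the product.

What has to be known first is whether one saddle point links the two ends. The path runs in one stage, through a saddle point with a single imaginary frequency of 344i cm-1.

Next come the lengths, one bond at a time. The optimised saddle point has N9-C6 measuring 2.24 Å at the transition state. The forecast of 2.30 Å for N9-C6 turned out 0.06 Å too long, which counts as a hit. At the terminal nitrogen stands N7-C5 measuring 2.19 Å. The forecast of 2.17 Å for N7-C5 turned out 0.02 Å too short, which counts as a hit. What do those lengths stand against? The finished ring has N9-C6 measuring 1.37 Å at the product end of the path and N7-C5 measuring 1.37 Å.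

A second measure is needed for the bonding itself: by bond order is meant the Wiberg bond order in the IAO basis, by charge the IAO charge, at B3LYP-D3(BJ)/def2-SVP. How far have the new bonds come? The saddle point has N9-C6 with a bond order of 0.24 at the transition state and N7-C5 with a bond order of 0.28. And the bonds already in place? The azide chain shows N9-N8 with a bond order of 1.42 and N8-N7 with a bond order of 2.13, and the alkyne shows C6-C5 with a bond order of 2.38. Put on one scale, on average the two forming bonds stand at 21% of their change in bond order, with a synchronicity of 0.94 at the transition state. The blind forecast that the transition state would be central does not hold: the saddle point is early.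

Then the energy, which calls for its terms first. What follows is electronic energy with zero-point energy at ωB97M-V/def2-TZVP on geometries from B3LYP-D3(BJ)/def2-SVP in the gas phase, with each barrier counted from the separated molecules, wherever nothing else is named. What does the bending of each partner cost? The electronic distortion energy of partner A at B3LYP-D3(BJ)/def2-SVP in the gas phase, 17.6 kcal/mol, is larger than that of partner B, 9.9 kcal/mol. And the attraction between them? The two meet with an electronic interaction energy of -13.3 kcal/mol between the two distorted partners at the transition state at B3LYP-D3(BJ)/def2-SVP in the gas phase.

Which way does charge go? Partner B has given up 0.04 e of charge at the transition state, and partner A has taken up 0.04 e of charge at the transition state. Which orbital pair stands closer? The gap from the HOMO of partner A to the LUMO of partner B at B3LYP-D3(BJ)/def2-SVP, 6.1 eV, is larger than the gap from the HOMO of partner B to the LUMO of partner A at B3LYP-D3(BJ)/def2-SVP, 4.7 eV.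

Where does the path end? The step carries a reaction energy of -67.4 kcal/mol in electronic energy with zero-point energy between the separate, relaxed molecules of the two sides at ωB97M-V/def2-TZVP//B3LYP-D3(BJ)/def2-SVP in the gas phase.

One question remains: how high is the saddle point, and how much does that answer depend on the method? On the geometries optimised at B3LYP-D3(BJ)/def2-SVP, the saddle point's and those of the minima on both sides, the barrier in electronic energy with zero-point energy above the separated molecules in the gas phase comes to 15.0 kcal/mol at B3LYP-D3(BJ)/def2-SVP, 20.2 kcal/mol at B3LYP/6-31G(d), 14.1 kcal/mol at B3LYP-D3(BJ)/6-31G(d), 15.3 kcal/mol at PBE0-D3(BJ)/def2-SVP and 21.1 kcal/mol at ωB97M-V/def2-TZVP. The blind forecast of 26.0 kcal/mol for the barrier in electronic energy with zero-point energy above the separated molecules at ωB97M-V/def2-TZVP//B3LYP-D3(BJ)/def2-SVP in the gas phase turned out 4.9 kcal/mol too high.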